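The bonds to be made and broken are read from the reaction as drawn, `O=c1o[cH:4][cH:7][cH:3][c:6]1Cl.Br[C:2]#[CH:9]>>O=C1O[C@H:4]2[CH:7]=[CH:3][C@:6]1(Cl)[CH:9]=[C:2]2Br`. The step drawn here, read from left to right, is a Diels-Alder reaction of a 2-pyrone with an alkyne. Two bonds form, C6-C9 and C4-C2, and no bond breaks. The pyrone `O=c1o[cH:4][cH:7][cH:3][c:6]1Cl` is a ring of six atoms that holds a ring oxygen and a carbonyl group. The alkyne `[CH:9]#[C:2]Br` is bromoacetylene, with its two carbons joined by a triple bond. In the pyrone, C6 carries a chlorine atom and is bonded to the carbonyl carbon, while C4 carries a hydrogen atom and is bonded to the ring oxygen. In the alkyne, C2 carries the bromine atom and C9 carries a hydrogen atom. C3-C7 rises to a double bond. C7-C4 drops to a single bond, and C6-C3 drops to a single bond. C9-C2, a triple bond in the alkyne, is a double bond on the product side. The product `O=C1O[C@H:4]2[CH:7]=[CH:3][C@:6]1(Cl)[CH:9]=[C:2]2Br` is a bridged bicyclic lactone: C4 and C6 are its bridgehead atoms, joined through the ring oxygen and the carbonyl carbon, through C7 and C3, and through C2 and C9. Electronic energies in the gas phase are used throughout; one set of geometries, optimised at B3LYP-D3(BJ)/def2-SVP, serves both levels; a reaction energy is the difference between the separate, relaxed molecules of the two sides. At B3LYP-D3(BJ)/def2-SVP this step's reaction energy is -40.8 kcal/mol; at ωB97M-V/def2-TZVP it is -43.6 kcal/mol: the reaction energy shifts by -2.8 kcal/mol. Within the class, over 389 counted steps, the median shift is -2.1 kcal/mol, with eight of ten between -3.2 kcal/mol and -1.2 kcal/mol; this step is among those counted and lies inside that span. On a further step of the class, take 2.1 kcal/mol off the value at B3LYP-D3(BJ)/def2-SVP, and the result estimates that step's reaction energy at ωB97M-V/def2-TZVP, with a margin of 1.1 kcal/mol (how far that span reaches from its median); it is the shift's spread that the margin measures: how near either level comes to the true value is another matter. For this step the rule yields -40.8 kcal/mol less 2.1 kcal/mol, that is -42.9 kcal/mol; the calculation at ωB97M-V/def2-TZVP has -43.6 kcal/mol; the two values lie 0.7 kcal/mol apart, inside the margin.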